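`c1ccc([N-:7][N+:6]#[CH:2])cc1.CC(=O)O[CH:3]=[CH2:9]`

Two bonds have to be made, C2-C3 and N7-C9, in `c1ccc([N-:7][N+:6]#[CH:2])cc1.CC(=O)O[CH:3]=[CH2:9]>>CC(=O)O[C@H:3]1[CH:2]=[N:6][N:7](c2ccccc2)[CH2:9]1`. The step drawn here, read from left to right, is a 1,3-dipolar cycloaddition of a nitrile imine to an alkene.

Trust the drawing alone for now, and check it atom by atom. On the left, N7 carries the phenyl ring and a formal negative charge. Its neighbour N6 carries a formal positive charge, and N6 is drawn with a triple bond to C2, a carbon with one hydrogen. The other partner is an alkene: C3 bears one hydrogen and the oxygen of the acetate group, and C9 is a methylene end. C3-C9 drops to a single bond. C2-N6 is drawn triple on the left and double on the right. Nothing is drawn as breaking outright. Walk round the drawn product and count: C3, C2, N6, N7, C9 and back to C3, a ring of five atoms. The phenyl ring stays on N7, and the acetate group stays on C3. Both formal charges are gone from the right-hand side.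

Distances and energies come from the calculation, and its terms come first. Here the level is B3LYP-D3(BJ)/def2-SVP in the gas phase, energies are told in electronic energy and a barrier is measured from the complex of the two partners, save where something else is named. Bond orders are Wiberg bond orders in the IAO basis.

Look at the pair C2 and C3 and the pair N7 and C9. How far apart does each pair stand on the climb, and at what energy? 25% of the way along the stretch of the path in which the bonds change, the electronic energy at B3LYP-D3(BJ)/def2-SVP in the gas phase lies 11.0 kcal/mol above the complex of the two partners; C2-C3 measures 2.37 Å (bond order 0.19), N7-C9 measures 2.49 Å (0.15).

Where does the transition state lie? The transition state lies at 32% of the stretch of the path in which the bonds change.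

And how much of their change in bond order have C2-C3 and N7-C9 made there? The two forming bonds have made 25% of their change in bond order at the transition state, on average: by that measure (under 40% early, over 60% late) it is early; where it lies on the way, in per cent of the stretch, is another measure.

How high is that point? The climb comes out as a barrier of 11.5 kcal/mol above the complex of the two partners, in electronic energy at B3LYP-D3(BJ)/def2-SVP in the gas phase. Beside it stands a barrier of 13.2 kcal/mol above the complex of the two partners, in electronic energy at ωB97M-V/def2-TZVP//B3LYP-D3(BJ)/def2-SVP in the gas phase.

Back to C2, C3, N7 and C9: how far apart are these atoms on the far side of the transition state? 73% of the way along the stretch of the path in which the bonds change, the electronic energy at B3LYP-D3(BJ)/def2-SVP in the gas phase lies 15.6 kcal/mol below the complex of the two partners; C2-C3 measures 1.64 Å (bond order 0.89), N7-C9 measures 2.06 Å (0.66).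

The path goes on beyond the point at 73% of that stretch: the energy there is still 39.9 kcal/mol above the minimum at the product end of the path. The calculation finds a -55.5 kcal/mol reaction energy between the minima at the two ends of the path, in electronic energy at B3LYP-D3(BJ)/def2-SVP in the gas phase.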